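On the reacting atoms of this lactone the groups are easy to read: `C[C:3]1(C)[C:1](=O)[O:9][C@@H:8]1c1ccc(C(F)(F)F)cc1>>C[C:3](C)=[C:1]=O.FC(F)(F)c1ccc([CH:8]=[O:9])cc1`. C3 carries two methyl groups and is bonded to the carbonyl carbon C1. C8 carries one hydrogen and an aryl ring with a trifluoromethyl group, and it is bonded to the ring oxygen O9. The reactant is a four-membered lactone. Two ring bonds must break, C3-C8 and O9-C1. C3-C1 rises to a double bond in the ketene, and C8-O9 rises to a double bond in the aldehyde. The step drawn here, read from left to right, is a [2+2] cycloreversion of a beta-lactone to a ketene and a carbonyl compound. For following the ring bonds, bond orders are Wiberg bond orders in the IAO basis.

The forecaster reasoned that losing C3-C8 would leave C3 as an enolate-like centre next to the carbonyl. It reasoned that losing O9-C1 first would give an acylium-like carbon and an alkoxide, a far less comfortable pair. It argued that the forward cycloaddition would join oxygen to the central ketene carbon first and close the carbon-carbon bond last. The forecaster concluded that C3-C8 should stretch and break first, with O9-C1 going only beyond the transition state. The forecaster reasoned that two strong single bonds would be given up while the new double bonds would form only late. It thought that the trifluoromethyl group would resist positive character at C8 and push the transition state toward the product side. It concluded that the transition state should sit late along the path. It thought that the cost of the two bonds would fix the height of the barrier. The forecaster concluded that the path would run in two stages through one transition state, since C3-C8 would be largely broken at the saddle point while O9-C1 would still be mostly intact.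

Now to the calculation, where energies are given in electronic energy at B3LYP-D3(BJ)/def2-SVP in the gas phase, unless something else is named, and a barrier is counted from the minimum at the reactant end of the path. Keep an eye on C3-C8 and O9-C1: 74% into the stretch of the path in which the bonds change, the electronic energy at B3LYP-D3(BJ)/def2-SVP in the gas phase stands at 52.0 kcal/mol above the minimum at the reactant end of the path; C3-C8 is 2.48 Å long (bond order 0.25), O9-C1 is 1.70 Å long (0.52).

Where does the transition state lie? The transition state lies at 77% of the stretch of the path in which the bonds change. The blind forecast that the transition state would be late holds: judged by how far the bond changes have come, the transition state is late. For the climb to it, the calculation finds a barrier in electronic energy above the minimum at the reactant end of the path at B3LYP-D3(BJ)/def2-SVP in the gas phase that comes to 52.2 kcal/mol. Beside it stands a barrier in electronic energy above the minimum at the reactant end of the path at ωB97M-V/def2-TZVP//B3LYP-D3(BJ)/def2-SVP in the gas phase that comes to 60.5 kcal/mol. The blind forecast of 47.0 kcal/mol for the barrier in electronic energy above the minimum at the reactant end of the path at B3LYP-D3(BJ)/def2-SVP in the gas phase was 5.2 kcal/mol too low.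

Do the two ring bonds change together or one after the other? C3-C8 reaches half of its change at 56% of the stretch of the path in which the bonds change, and O9-C1 reaches half of its change at 74% of that stretch. As to the sequence of the two ring bonds, the blind forecast that C3-C8 would change before O9-C1 along the path has the numbers leaning in its favour: they put C3-C8 ahead, though not by enough on every measure for a firm call. The shape of the path comes next: the forecast that the path would run in two stages does not hold: along the path the bonds change in one stage.

Now check C3-C8 and O9-C1 again: 100% into the stretch of the path in which the bonds change, the electronic energy at B3LYP-D3(BJ)/def2-SVP in the gas phase stands at 40.6 kcal/mol above the minimum at the reactant end of the path; C3-C8 is 2.70 Å long (bond order 0.04), O9-C1 is 2.24 Å long (0.07). The point at 100% of that stretch is not the path's end: its energy stands 15.1 kcal/mol above the minimum at the product end of the path. The calculation puts the step at a reaction energy in electronic energy between the minima at the two ends of the path at B3LYP-D3(BJ)/def2-SVP in the gas phase that comes to 25.5 kcal/mol.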